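The forecaster could see the structures and the bonds that change, and it could see no number of the calculation. The reaction as drawn is `COC(=O)[C:2]1=[C:9](c2ccccc2F)[N:6](C)[C:10](=[O:8])[C:5]1=[O:7]>>COC(=O)[C:2](/[C:9](c1ccccc1F)=[N:6]/C)=[C:5]=[O:7].[C-:10]#[O+:8]`. As drawn, from left to right, this step is a loss of carbon monoxide from a pyrrole-2,3-dione to an imidoylketene.

What does the ring hold? The reactant has a five-membered ring of C2, C9, N6, C10 and C5. C10 carries O8 and sits between N6 and C5, while C5 carries O7. The ester group stands on C2, a fluorinated aryl ring stands on C9, and N6 carries a methyl group. N6-C10 and C10-C5 break, so C10 leaves with O8 as carbon monoxide. C5 stays bonded to O7 as the end of the ketene, N6-C9 and C5-C2 rise to double bonds, C2-C9 drops to a single bond, and C10-O8 rises to a triple bond.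

Which of the two breaking bonds should stretch more? The forecaster reasoned that C10-C5 would be weak from the outset, with two adjacent carbonyls repelling each other. To the forecaster N6-C10 was an amide bond that would resist stretching. It expected C10-C5 to reach a greater length than N6-C10 at the transition state.

What should the step cost? The forecaster thought the ester group and the aryl group would lower the barrier somewhat through the extended conjugation of the open chain. It reasoned that the amide character of the nitrogen would raise the barrier. The forecaster judged the loss of the ring and the release of a free small molecule to be electronically uphill. It concluded that the transition state should be late. It inferred the height of the barrier from these effects.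

How long are the two breaking bonds in the calculation? The optimised structures give an N6-C10 distance of 1.40 Å at the reactant end of the path and an N6-C10 distance of 2.10 Å at the transition state. The forecast of 1.75 Å for N6-C10 is 0.35 Å shorter than the calculated value.

Then C10-C5. Here the computed structures have a C10-C5 distance of 1.56 Å at the reactant end of the path and a C10-C5 distance of 2.27 Å at the transition state. The forecast of 2.05 Å for C10-C5 is 0.22 Å shorter than the calculated value.

What is the state of the bonding at the top of the path? The charges are IAO charges and the bond orders are of Wiberg's kind, in the IAO basis, at B3LYP-D3(BJ)/def2-SVP. Along the chain the calculation has an N6-C9 bond order of 1.71 at the transition state, a C2-C9 bond order of 1.10 and a C5-C2 bond order of 1.42. The two carbon-oxygen links stand at a C5-O7 bond order of 2.05 and a C10-O8 bond order of 2.33. The departing carbon is held by an N6-C10 bond order of 0.30 and a C10-C5 bond order of 0.24.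

The atoms at the two breaking bonds come next. C10 carries a charge of 0.38 e on C10 at the reactant end of the path and a charge of 0.18 e on C10 at the transition state. On the nitrogen the calculation has a charge of -0.15 e on N6 at the reactant end of the path and a charge of -0.22 e on N6 at the transition state. C5 carries a charge of 0.31 e on C5 at the reactant end of the path and a charge of 0.46 e on C5 at the transition state.

How far along the path does the saddle point stand? N6-C10 stands at 72% of its change in bond order, and C10-C5 stands at 73% of its change in bond order. The two breaking bonds have made 73% of their change in bond order on average. The blind forecast that the transition state would be late holds: the saddle point is late.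

How high is the climb? Unless something else is named, an energy here is an electronic energy at ωB97M-V/def2-TZVP on geometries from B3LYP-D3(BJ)/def2-SVP in the gas phase, and a barrier is counted from the minimum at the reactant end of the path. Over the whole step the calculation has a reaction energy of 25.6 kcal/mol in electronic energy between the minima at the two ends of the path at ωB97M-V/def2-TZVP//B3LYP-D3(BJ)/def2-SVP in the gas phase. Keeping the structures of the saddle point and of the minima on both sides as B3LYP-D3(BJ)/def2-SVP gave them, the barrier in electronic energy above the minimum at the reactant end of the path in the gas phase is 45.4 kcal/mol at B3LYP-D3(BJ)/def2-SVP, 40.5 kcal/mol at B3LYP-D3(BJ)/def2-TZVP, 42.6 kcal/mol at M06-2X/def2-TZVP, 53.1 kcal/mol at PBE0-D3(BJ)/def2-SVP and 42.7 kcal/mol at ωB97M-V/def2-TZVP. The blind forecast of 33.0 kcal/mol for the barrier in electronic energy above the minimum at the reactant end of the path at ωB97M-V/def2-TZVP//B3LYP-D3(BJ)/def2-SVP in the gas phase lies 9.7 kcal/mol under the calculated value.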